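`C=[C:2]=[C:6]([C:5](=O)NC)[NH2:9]`

Two bonds carry this step. C5-C2 forms, and C5-C6 breaks. I write the whole thing down as `C=[C:2]=[C:6]([C:5](=O)NC)[NH2:9]>>C=[C:2]([C:5](=O)NC)[C-:6]=[NH2+:9]` and read it atom by atom.

In the reactant `C=[C:2]=[C:6]([C:5](=O)NC)[NH2:9]`, C6 holds both the amino nitrogen N9 and the amide carbon C5. C2 is the central carbon of the allene, with a double bond on each side. In the product `C=[C:2]([C:5](=O)NC)[C-:6]=[NH2+:9]`, the amide group stands on C2. So C5 moves from one carbon to its neighbour. C6 is left with a formal negative charge, and N9 carries a formal positive charge. As drawn, C6-C2 drops to a single bond. As drawn, C6-N9 rises to a double bond.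

What does the saddle point look like? The reacting atoms C2, C5 and C6 form a ring of three atoms there. The migrating carbon bridges the two carbons it travels between.

Now I need energies, and I need a convention for them. I fix it once: the level is B3LYP-D3(BJ)/def2-SVP in the gas phase and the energies are given in electronic energy, unless something else is named; a barrier is counted from the minimum at the reactant end of the path. The saddle point and the minima on both sides of it were optimised at that level; every other level is a single point on those geometries.

How high is the climb at the geometry's own level? For the migration I get a 55.7 kcal/mol barrier in electronic energy above the minimum at the reactant end of the path at B3LYP-D3(BJ)/def2-SVP in the gas phase. And where does the path end? The product side comes with a reaction energy of 18.7 kcal/mol in electronic energy between the minima at the two ends of the path at B3LYP-D3(BJ)/def2-SVP in the gas phase.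

How much does the number move when the level changes? I take the next level by name. It yields a 56.0 kcal/mol barrier in electronic energy above the minimum at the reactant end of the path at M06-2X/def2-TZVP//B3LYP-D3(BJ)/def2-SVP in the gas phase. As for the shift, set against B3LYP-D3(BJ)/def2-SVP, M06-2X/def2-TZVP//B3LYP-D3(BJ)/def2-SVP moves the barrier, counted from the minimum at the reactant end of the path, by 0.3 kcal/mol, which counts as about the same, both in electronic energy in the gas phase. The end of the path there shows a reaction energy of 19.2 kcal/mol in electronic energy between the minima at the two ends of the path at M06-2X/def2-TZVP//B3LYP-D3(BJ)/def2-SVP in the gas phase.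

One level remains. The migration there has a 55.6 kcal/mol barrier in electronic energy above the minimum at the reactant end of the path at ωB97M-V/def2-TZVP//B3LYP-D3(BJ)/def2-SVP in the gas phase. The two minima are separated by a reaction energy of 16.6 kcal/mol in electronic energy between the minima at the two ends of the path at ωB97M-V/def2-TZVP//B3LYP-D3(BJ)/def2-SVP in the gas phase. On the barrier, set against B3LYP-D3(BJ)/def2-SVP, ωB97M-V/def2-TZVP//B3LYP-D3(BJ)/def2-SVP moves the barrier, counted from the minimum at the reactant end of the path, by 0.1 kcal/mol, which counts as about the same, both in electronic energy in the gas phase.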